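Look at what sits on the reacting carbons in `FC(F)(F)[C:9](COC/[CH:4]=[CH:8]/[CH:6]=[CH2:5])=[CH2:3]>>FC(F)(F)[C@:9]12COC[C@@H:4]1[CH:8]=[CH:6][CH2:5][CH2:3]2`. C9 bears the trifluoromethyl group and one methylene of a short chain of methylene, oxygen and methylene. The other methylene of that chain sits on C4, which otherwise carries only a hydrogen. C5 and C3 are bare methylene ends with no group on them. The drawn double bonds of the reactant are C4-C8, C5-C6 and C3-C9, and C6-C8 is a single bond. Two bonds form, C5-C3 and C4-C9. C6-C8 rises to a double bond, while C5-C6, C8-C4 and C3-C9 each drop to a single bond. The product as drawn holds a six-membered carbon ring fused to a five-membered ring with the oxygen in it.

The step drawn here, read from left to right, is an intramolecular Diels-Alder reaction. The path followed here has the trans ring fusion.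

For the bonds that change, by bond order is meant the Wiberg bond order in the IAO basis, by charge the IAO charge.

The forecaster reasoned that both new bonds would form in one stage. It reasoned that the chain would pull C4 and C9 together and, probably mistakenly, that the trifluoromethyl group would make C9 the electron-poorer carbon; such a group usually makes the far carbon of the alkene, here C3, the electrophilic end. The forecaster concluded that C4-C9 would change before C5-C3. The forecaster argued that building a quaternary carbon with a trifluoromethyl group in a trans-fused bicycle would be costly, and that this cost would show up in the barrier. The transition state should be central, neither reactant-like nor product-like.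

Unless something else is named, an energy here is an electronic energy at B3LYP-D3(BJ)/def2-SVP in the gas phase and a barrier is counted from the minimum at the reactant end of the path.

As for the gaps at C5-C3 and C4-C9, the point at 2% of the stretch of the path in which the bonds change has an electronic energy at B3LYP-D3(BJ)/def2-SVP in the gas phase of 7.8 kcal/mol above the minimum at the reactant end of the path, with 2.85 Å for C5-C3 (bond order 0.05), 2.62 Å for C4-C9 (0.05).

Where does the transition state lie?

The transition state comes at 49% of the stretch of the path in which the bonds change. The blind forecast that the transition state would be central does not hold: judged by how far the bond changes have come at the transition state, 35% on average (under 40% early, over 60% late), the transition state is early; the per cent of the stretch says where it lies on the way, which is another measure.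

Do C5-C3 and C4-C9 change one after the other?

The blind forecast that C4-C9 would change before C5-C3 along the path does not hold: along the path C5-C3 and C4-C9 change together. C5-C3 and C4-C9 are about equally far along at the transition state. C5-C3 is half changed at 56% of the stretch of the path in which the bonds change, and C4-C9 is half changed at 59% of that stretch. On the form of the path, the blind forecast that the path would run in one stage holds: the path has a single stage.

How high is the climb to that transition state?

The calculation gives a barrier of 21.4 kcal/mol above the minimum at the reactant end of the path, in electronic energy at ωB97M-V/def2-TZVP//B3LYP-D3(BJ)/def2-SVP in the gas phase. Beside it stands a barrier of 16.9 kcal/mol above the minimum at the reactant end of the path, in electronic energy at B3LYP-D3(BJ)/def2-SVP in the gas phase. The blind forecast of 28.0 kcal/mol for the barrier in electronic energy above the minimum at the reactant end of the path at B3LYP-D3(BJ)/def2-SVP in the gas phase came out 11.1 kcal/mol too high.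

Looking once again at C5-C3 and C4-C9, the point at 96% of the stretch of the path in which the bonds change has an electronic energy at B3LYP-D3(BJ)/def2-SVP in the gas phase of 20.4 kcal/mol below the minimum at the reactant end of the path, with 1.68 Å for C5-C3 (bond order 0.95), 1.71 Å for C4-C9 (0.87).

At 96% of that stretch the path is not yet at its end: the energy there lies 13.7 kcal/mol above the minimum at the product end of the path. The step has a -34.1 kcal/mol reaction energy between the minima at the two ends of the path, in electronic energy at B3LYP-D3(BJ)/def2-SVP in the gas phase.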